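What barrier and what lengths of the changing bonds belong to the step `C1[N:9](CC)CC[C@@H]1n1cc(c2cccnc21)S(=O)(c1cccc(Cl)c1)=O.[CH3:8][Cl:6]>>CC[N@@+:9]1([CH3:8])CC[C@H](n2cc(S(=O)(=O)c3cccc(Cl)c3)c3cccnc32)C1.[Cl-:6]`?

On seeing the structures, the forecaster thought that the lone pair on N9 would attack C8 from the back. The forecaster reasoned that two neutral molecules would give a cation and a chloride anion. It argued that the pull between those two ions would set the price of separating the charges. It thought the amine would be a fairly good nucleophile, with two of its substituents tied back in a five-membered ring. Chloride was expected to be only a moderate leaving group. The forecaster reasoned that the sulfonyl-bearing substituent would make the amine a little less basic. It argued that the large polarizable substrate could stabilize the charge-separated transition state. The forecaster judged that these effects should roughly offset one another, with a small net benefit. It reasoned that bringing two molecules together at standard pressure would add a further free-energy cost to the electronic barrier. The forecaster expected C8-Cl6 to be clearly stretched at the transition state. It expected N9-C8 to be longer there than in the product and substantially formed.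

The step is an SN2 attack on an alkyl halide by a tertiary amine. The substrate holds a five-membered ring with one nitrogen. That ring nitrogen, N9, also bears an ethyl group. C8 is the methyl carbon of the chloromethane, joined to Cl6. Between the two sides, N9-C8 forms and C8-Cl6 breaks, and the product carries a formal positive charge on N9 beside a free chloride.

A neural network potential named OrbMol v2 supplied both energies and geometries. Energies are gas-phase free energy (298 K and 1 atm, low modes after Grimme), counted from the isolated molecules, except where stated. The calculation assigns the step a 39.2 kcal/mol barrier. The blind forecast of 31.0 kcal/mol for the barrier lay 8.2 kcal/mol too low. The path was traced from a single initial conformer.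

Now the geometry of the saddle point. Wiberg bond orders and charges were computed with GFN2-xTB. The computed structure shows an angle N9-C8-Cl6 of 179° at the transition state. Its two changing bonds appear as N9-C8 with a bond order of 0.42 in the transition structure and C8-Cl6 with a bond order of 0.50.

On the nitrogen side, the computed structures show N9-C8 at 1.50 Å in the path's last minimum and an N9-C8 distance of 1.94 Å in the transition state. The guess of 1.98 Å for N9-C8 came out 0.04 Å too long. On the chlorine side, they show C8-Cl6 of length 1.79 Å at the path's reactant end and a C8-Cl6 distance of 2.33 Å at the saddle point. The guess of 2.42 Å for C8-Cl6 turned out 0.09 Å too long. The potential imitates ωB97M-V in def2-TZVPD.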